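You have two molecules on the board, `C=[C:7]([C:1](C)=[O:5])[CH3:4]` and methanol, `C[OH:8]`, and both channels in today's case begin from this same pair. In the product of each channel, O8 of methanol is bonded to the alkene carbon C7 and has lost H8. What differs is where H8 goes and which carbon-carbon bond is lost.

Look at channel 1 as drawn: `C=[C:7]([C:1](C)=[O:5])[CH3:4].C[OH:8]>>C=[C:7]([O:8]C)[C:1](C)([OH:5])[CH3:4]`. Can you read the labels? C1 is the carbonyl carbon, O5 is its oxygen, and C4 is the methyl group on C7. In the reactant C4 is bonded to C7; in the product it is bonded to C1. H8 has gone to O5. So C1-C4, C7-O8 and O5-H8 form, C4-C7 and O8-H8 break, and C1-O5 drops to a single bond. The product side is one molecule. At the saddle point the reacting atoms form a ring of six atoms: C1, C4, C7, O8, H8 and O5.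

Now channel 2: `C[OH:8].C=[C:7](C)[C:1](C)=O>>C=[C:7](C)[O:8]C.C[CH:1]=O`. Watch the labels, for C1, C7, O8 and H8 are the same atoms as before. Here H8 goes to C1, and C1 parts from C7. So H8-C1 and O8-C7 form, while O8-H8 and C1-C7 break. The product side is two molecules, `C=[C:7](C)[O:8]C` and `C[CH:1]=O`. The reacting atoms at this saddle point form a ring of four atoms: H8, C1, C7 and O8.

So you have three questions to put to these two pictures. How far has each bond come at each saddle point? How high is each barrier? And in what do the two transition states differ?

A word on the measure: by bond order is meant the Wiberg bond order in the IAO basis, at B3LYP-D3(BJ)/def2-SVP on the data set's geometries.

Begin with channel 1 and the methyl group C4, which has a bond to lose and a bond to gain. What does the calculation find? C4-C7 stands at 74% of its change in bond order at the transition state of channel 1, and C1-C4 stands at 67% of its change in bond order. And the three bonds around O8 and H8? C7-O8 stands at 16% of its change in bond order, O8-H8 stands at 19% of its change in bond order, and O5-H8 stands at 18% of its change in bond order. Over the whole ring of six, the several forming and breaking bonds have made 39% of their change in bond order on average.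

Turn to channel 2 and the two bonds at C7. Here the calculation has this: C1-C7 stands at 61% of its change in bond order at the transition state of channel 2, and O8-C7 stands at 60% of its change in bond order. And the two bonds at H8? O8-H8 stands at 34% of its change in bond order, and H8-C1 stands at 24% of its change in bond order. Over the ring of four, the four forming and breaking bonds have made 45% of their change in bond order on average.

What about the energies?

Barriers are counted from the separate reactants, each as the data set optimised it on its own; unless something else is named they are given in electronic energy, in the gas phase, at B3LYP-D3/TZVP.

The energies are the RGD1 data set's own, at B3LYP-D3/TZVP; the set assigned each saddle point to its reaction with a trained classifier and reports no path followed from any of them at a DFT level; bond orders and charges are ours, at B3LYP-D3(BJ)/def2-SVP on the data set's geometries.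

Set the two barriers side by side: going from channel 1 to channel 2 raises the barrier in electronic energy at B3LYP-D3/TZVP in the gas phase (above the separate reactants, each as the data set optimised it on its own) by 11.6 kcal/mol, from 77.7 kcal/mol to 89.3 kcal/mol.

No winner is named among these channels: the data set holds further channels from this reactant that are not told here.

What do you see when you compare the two sides of each channel? The reaction energy in electronic energy at B3LYP-D3/TZVP in the gas phase (between the molecules of the two sides, each as the data set optimised it on its own) on channel 1, -2.8 kcal/mol, is lower than that on channel 2, 10.9 kcal/mol.

Now to the transition states, one question at a time. How evenly is the change spread over the bonds at each? The synchronicity at the transition state of channel 1, 0.59, is smaller than that at the transition state of channel 2, 0.77. Where does each saddle point stand between its two sides? The transition state of channel 1 is early, and the transition state of channel 2 is central.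

Inside channel 1, take the two bonds that form at carbon: at the transition state of channel 1, C1-C4 is further along than C7-O8. Take the pair at O8: at the transition state of channel 1, O8-H8 and C7-O8 are about equally far along. And the breaking carbon-carbon bond beside the breaking O8-H8 bond? At the transition state of channel 1, C4-C7 is further along than O8-H8.

Inside channel 2, look again at C7: at the transition state of channel 2, C1-C7 and O8-C7 are about equally far along. What do you find at C1? At the transition state of channel 2, C1-C7 is further along than H8-C1. And at O8, your last stop: at the transition state of channel 2, O8-H8 is less advanced than O8-C7.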